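`C[C:4](=[O:6])[C@H:7](c1ccco1)[SiH:8](C)C>>C/[C:4]([O:6][SiH:8](C)C)=[CH:7]/c1ccco1`

`C[C:4](=[O:6])[C@H:7](c1ccoc1)[SiH:8](C)C>>C/[C:4]([O:6][SiH:8](C)C)=[CH:7]/c1ccoc1`

Each of the two reactions drawn here, read from left to right, is a 1,3-shift of a silyl group from carbon to oxygen.

The single change between the two structures is the point at which the furyl ring is joined. In the 2-furyl member, the ring carbon bonded to C7 stands next to the ring oxygen; in the 3-furyl member, one ring carbon lies between them. Everything else is drawn alike. Each reactant is a methyl ketone, with C4 as the carbonyl carbon and O6 as its oxygen. C4 also carries a methyl group and the stereogenic carbon C7. C7 bears one hydrogen, the furyl ring and the silicon atom Si8, and Si8 carries two methyl groups and one hydrogen. In both reactions, Si8-C7 breaks and Si8-O6 forms. C4-O6 drops to a single bond, and C7-C4 rises to a double bond. The furyl ring sits directly on C7, an atom that loses a bond, and the five-membered ring itself has the same bonds on both sides of each drawn reaction. Each product is a silyl enol ether, with the furyl ring and one hydrogen on the alkene carbon C7, the methyl group on C4, and the dimethylsilyl group on O6.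

The geometries come from B3LYP-D3(BJ)/def2-SVP for both kinds of energy, the harmonic frequencies from the same level; the barriers are given at B3LYP-D3(BJ)/def2-SVP, in the gas phase, all of them; the two barriers have the same kind of zero: the reactant at its lowest located minimum; which barrier is the lower is said only for gaps over 1.0 kcal/mol; to get the zero-point-corrected energy, the harmonic vibrations' zero-point energy is added to the electronic energy.

In electronic energy the calculation gives 33.6 kcal/mol for the 2-furyl member and 35.2 kcal/mol for the 3-furyl member: the 2-furyl member has the lower barrier, by 1.6 kcal/mol.

In the zero-point-corrected energy one finds a barrier of 32.6 kcal/mol for the 2-furyl member and of 34.2 kcal/mol for the 3-furyl member; between the two lies a gap of 1.6 kcal/mol, the 2-furyl member being the lower.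

The 2-furyl member's barrier moves by -1.0 kcal/mol from electronic energy to the zero-point-corrected energy, the 3-furyl member's by -1.0 kcal/mol; the gap, the 3-furyl member's barrier less the 2-furyl member's, stays at +1.6 kcal/mol: unchanged to the tenth.

Over 196 counted pairs, made of 185 reactions of this class, a single barrier moves by a median of 0.9 kcal/mol, the gap of a pair by a median of 0.2 kcal/mol, signs left aside; eight of ten gaps stay within 0.3 kcal/mol; of the 127 pairs whose gap is called in electronic energy, the order in the zero-point-corrected energy is the same in 122, the reverse in none and too close to call in 5; this pair is one of those counted.

As for a further pair of this class, the estimate of the gap in the zero-point-corrected energy is the gap in electronic energy, to within 0.3 kcal/mol in eight cases of ten; a barrier by itself moves by 0.9 kcal/mol in the median, at least twice as far as a gap (0.2 kcal/mol); what is counted is what the change of the kind of energy does to a pair's gap, not the error of the harmonic treatment.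

This pair's own move of the gap, 0.0 kcal/mol, lies within the 0.3 kcal/mol that covers eight cases of ten; the pair's order holds: the 2-furyl member has the lower barrier in electronic energy and in the zero-point-corrected energy.

How often such an estimate holds was counted on some computed cases of the class; for further cases it may hold less often.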